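`C/[N:3]=[N+:2](\C)[N-:4]C(=O)C(F)(F)F.CS[C:1]#[CH:8]`

Two bonds have to be made, N3-C8 and N4-C1, and the drawn reaction shows where: `C/[N:3]=[N+:2](\C)[N-:4]C(=O)C(F)(F)F.CS[C:1]#[CH:8]>>CS[C:1]1=[CH:8][N:3](C)[N:2](C)[N:4]1C(=O)C(F)(F)F`. Neither of the bonds already present is cut in the drawing. N3-N2, double on the left, drops to a single bond. C8-C1, triple on the left, stands as the double bond of the ring on the right.

The step drawn here, read from left to right, is a 1,3-dipolar cycloaddition of an azimine to an alkyne.

Which atoms meet which? In the azimine, N3 carries a methyl group and is doubly bonded to N2, which carries the second methyl group and the formal positive charge. N4, bonded to N2, carries the formal negative charge and the trifluoroacetyl group. In the alkyne, C1 carries the methylthio group and C8 carries a hydrogen atom. So N3 joins the carbon with the hydrogen atom, and N4 joins the carbon with the sulfur atom. The product has a five-membered ring of three nitrogens and two carbons, and its drawing shows no formal charges.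

How high is the barrier of this step, and what exactly does that number count? Unless something else is named, an energy here is an electronic energy at ωB97M-V/def2-TZVP on geometries from B3LYP-D3(BJ)/def2-SVP in the gas phase, and a barrier is counted from the separated molecules. This saddle point carries a 12.7 kcal/mol barrier in electronic energy above the separated molecules at ωB97M-V/def2-TZVP//B3LYP-D3(BJ)/def2-SVP in the gas phase.

Is that the one value for the saddle point, or does it move when the structures stay and the method for the energy is exchanged? Keeping the structures of the saddle point and of the minima on both sides as B3LYP-D3(BJ)/def2-SVP gave them, the barrier in electronic energy above the separated molecules in the gas phase is 5.6 kcal/mol at B3LYP-D3(BJ)/def2-SVP, 11.4 kcal/mol at M06-2X/6-311+G(d,p), 9.7 kcal/mol at PBE0-D3(BJ)/def2-TZVP, 13.0 kcal/mol at ωB97X-D/6-311+G(d,p) and 12.7 kcal/mol at ωB97M-V/def2-TZVP.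

How far does each of the other methods stand from the one that made the geometries? Here are the shifts, one at a time. Set against B3LYP-D3(BJ)/def2-SVP, M06-2X/6-311+G(d,p)//B3LYP-D3(BJ)/def2-SVP raises the barrier, counted from the separated molecules, by 5.8 kcal/mol, both in electronic energy in the gas phase. Next, set against B3LYP-D3(BJ)/def2-SVP, PBE0-D3(BJ)/def2-TZVP//B3LYP-D3(BJ)/def2-SVP raises the barrier, counted from the separated molecules, by 4.1 kcal/mol, both in electronic energy in the gas phase. Then, set against B3LYP-D3(BJ)/def2-SVP, ωB97X-D/6-311+G(d,p)//B3LYP-D3(BJ)/def2-SVP raises the barrier, counted from the separated molecules, by 7.4 kcal/mol, both in electronic energy in the gas phase.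

Where does the step lead, once the ring is closed? The path ends with a reaction energy of -41.3 kcal/mol in electronic energy between the minima at the two ends of the path at B3LYP-D3(BJ)/def2-SVP in the gas phase. The calculation finds a reaction energy of -40.2 kcal/mol in electronic energy between the minima at the two ends of the path at ωB97M-V/def2-TZVP//B3LYP-D3(BJ)/def2-SVP in the gas phase.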